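Study note, for later. What the forecaster could see: the structures, the bonds that change, the level, the medium and what was asked. What it could not see: any number of the calculation. I'll go through the step in the same direction, structures first.

The step as drawn: `CS[C:4]([O:3][C@@H:6](CC1OCCO1)[CH2:7]C)=[S:2]>>C/[CH:7]=[CH:6]\CC1OCCO1.CS[C:4](=[O:3])[SH:2]`.

The step drawn here, read from left to right, is a Chugaev elimination.

Reading the left side: C4 carries a methylthio group, a double bond to S2 and a single bond to O3. O3 is bonded to C6, and C6 holds a methylene group that leads to a dioxolane ring. C7 is the neighbour of C6, and it carries a methyl group and H7. On the right stand an alkene, with its double bond between C7 and C6, and a fragment in which the former H7 now sits on S2. The methyl group and the dioxolanylmethyl group stand on the same side of that alkene. So H7-S2 forms, H7-C7 breaks and C6-O3 breaks. C7-C6 rises to a double bond, O3-C4 rises to a double bond and C4-S2 drops to a single bond. The reacting atoms S2, C4, O3, C6, C7 and H7 make a ring of six atoms at the transition state.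

The forecaster reasoned that S2 would act as an internal base and would pull H7 off C7, and that C6-O3 would lengthen meanwhile. The forecaster argued that the large ring and the soft, polarizable sulfur should ease the climb. The forecaster thought that the two groups ending up on the same side of the alkene would push its estimate slightly up. The forecaster expected the hydrogen transfer to be the most advanced motion at the saddle point and the C6-O3 cleavage to trail it. The forecaster reasoned that the hydrogen on C7 would be only weakly acidic, so H7 would have to be well on its way before C6-O3 gave up. H7-C7 should then be clearly stretched, and H7-S2 should stay noticeably longer than a finished bond. The forecaster judged that the transition state would sit centrally between reactant and products.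

Now the calculation. The convention for everything below: unless the sentence names something else, read every energy as electronic energy at ωB97M-V/def2-TZVP on geometries from B3LYP-D3(BJ)/def2-SVP in the gas phase and every barrier as measured from the reactant at its lowest located minimum. The optimised saddle point has a single imaginary frequency of 363i cm-1. For its height the calculation has a barrier that comes to 43.2 kcal/mol above the reactant at its lowest located minimum, in electronic energy at ωB97M-V/def2-TZVP//B3LYP-D3(BJ)/def2-SVP in the gas phase. The blind forecast of 34.0 kcal/mol for the barrier in electronic energy above the reactant at its lowest located minimum at ωB97M-V/def2-TZVP//B3LYP-D3(BJ)/def2-SVP in the gas phase was 9.2 kcal/mol too low. For the step as a whole there is a 14.0 kcal/mol reaction energy between the separate, relaxed molecules of the two sides, in electronic energy at ωB97M-V/def2-TZVP//B3LYP-D3(BJ)/def2-SVP in the gas phase.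

On to the geometry. The hydrogen on its carbon opens the path with an H7-C7 distance of 1.10 Å at the reactant end of the path and then stands at an H7-C7 distance of 1.20 Å at the transition state. The forecast of 1.38 Å for H7-C7 was 0.18 Å too long. At the sulfur end the structure has an H7-S2 distance of 1.90 Å, and the path closes on an H7-S2 distance of 1.35 Å at the product end of the path. The blind forecast of 1.68 Å for H7-S2 at the transition state was 0.22 Å too short. The carbon-oxygen bond opens with a C6-O3 distance of 1.45 Å at the reactant end of the path and then stands at a C6-O3 distance of 2.13 Å at the transition state.

Bond orders and charges come next: by bond order is meant the Wiberg bond order in the IAO basis, by charge the IAO charge, at B3LYP-D3(BJ)/def2-SVP. Around the ring the calculation has a bond order of 1.27 for C7-C6 at the transition state, a bond order of 1.51 for O3-C4 and a bond order of 1.31 for C4-S2. The oxygen carries -0.30 e on O3 at the reactant end of the path and -0.45 e on O3 at the transition state. How far has each bond come? H7-S2 has covered 26% of the way to its product bond order; H7-C7 has covered 32% of the way to its product bond order; C6-O3 has covered 69% of the way to its product bond order. At the transition state, C6-O3 is further along than H7-S2, and at the transition state, H7-C7 is less advanced than C6-O3. The blind forecast that the hydrogen transfer would lead and the C6-O3 cleavage would trail does not hold. Along the path the bonds change in one stage. On average the three forming and breaking bonds stand at 42% of their change in bond order at the transition state. The blind forecast that the transition state would be central holds: the saddle point is central.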